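The forecaster thought straight away of the diazo compound and of the two ends of its dipole. The step as drawn is `COC(=O)[CH:5]=[N+:4]=[N-:1].COC(OC)[C:6]#[C:9]C>>COC(=O)[C@@H:5]1[N:4]=[N:1][C:6](C(OC)OC)=[C:9]1C`. The step drawn here, read from left to right, is a 1,3-dipolar cycloaddition of a diazo compound to an alkyne. Partner A is `COC(=O)[CH:5]=[N+:4]=[N-:1]`, which bears N1, N4 and C5, and partner B is `C[C:9]#[C:6]C(OC)OC`, which bears C6 and C9. Reading the structures, N4 stands between C5 and the terminal nitrogen N1, and C5 carries a hydrogen and the ester group. A triple bond joins C6 and C9, with the dimethoxymethyl group on C6 and the methyl group on C9. In the product C5-C9 and N1-C6 are new bonds, and a five-membered ring of C5, N4, N1, C6 and C9 closes.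

The forecaster reasoned that the ester group on C5 would pull electron density out of the dipole and leave the diazo carbon less nucleophilic. It judged that neither substituent on the alkyne would strongly activate the triple bond. Both partners were thought to be only modestly polarized, and the forecaster argued that substitution at both ends of the alkyne would add to the difficulty. It expected a barrier on the high side. The dimethoxymethyl group was thought to make C9 slightly more electrophilic, and the forecaster reasoned that C9 would pair with the nucleophilic C5. The forecaster expected C5-C9 to be the shorter of the two partial bonds at the transition state and N1-C6 the longer. The forecaster concluded that a transition state with such partial bonds would be central.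

The first question put to the calculation is what kind of point the top of the path is. It is a saddle point with a single imaginary frequency of 448i cm-1. Along the path the bonds change in one stage.

How high does the path climb? For all that comes, the level is ωB97X-D/def2-TZVP//B3LYP-D3(BJ)/def2-SVP in the gas phase, the energies are given in electronic energy and a barrier is counted from the complex of the two partners, unless something else is named. The climb comes out as a barrier of 28.9 kcal/mol at ωB97X-D/def2-TZVP//B3LYP-D3(BJ)/def2-SVP in the gas phase, in electronic energy, above the complex of the two partners. The blind forecast of 21.0 kcal/mol for the barrier in electronic energy above the complex of the two partners at ωB97X-D/def2-TZVP//B3LYP-D3(BJ)/def2-SVP in the gas phase turned out 7.9 kcal/mol too low. For the step as a whole, the calculation has a -38.6 kcal/mol reaction energy at ωB97X-D/def2-TZVP//B3LYP-D3(BJ)/def2-SVP in the gas phase, in electronic energy, between the minima at the two ends of the path.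

What does it cost the two molecules to reach the saddle point? The electronic distortion energy of partner B at B3LYP-D3(BJ)/def2-SVP in the gas phase, 11.6 kcal/mol, is smaller than that of partner A, 22.3 kcal/mol. Against that cost stands an electronic interaction energy of -18.5 kcal/mol between the two distorted partners at the transition state at B3LYP-D3(BJ)/def2-SVP in the gas phase. Turning to the frontier orbitals of the two partners, the gap from the HOMO of partner B to the LUMO of partner A at B3LYP-D3(BJ)/def2-SVP, 5.1 eV, is smaller than the gap from the HOMO of partner A to the LUMO of partner B at B3LYP-D3(BJ)/def2-SVP, 7.7 eV.

How far apart are the atoms that must bond? The product carries a C5-C9 distance of 1.50 Å at the product end of the path, while the saddle point has a C5-C9 distance of 2.27 Å at the transition state. The forecast of 2.22 Å for C5-C9 turned out 0.05 Å too short, which counts as a hit. The second new bond shows an N1-C6 distance of 1.43 Å at the product end of the path, and the optimised saddle point has an N1-C6 distance of 2.19 Å at the transition state. The forecast of 2.50 Å for N1-C6 turned out 0.31 Å too long. The guess that C5-C9 would be the shorter of the two partial bonds does not hold.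

The electronic side of the same structure remains to be read. The bond orders are of Wiberg's kind, in the IAO basis and the charges are IAO charges, at B3LYP-D3(BJ)/def2-SVP. For the two bonds in the making, the bond order of C5-C9 at the transition state, 0.30, and that of N1-C6, 0.30, are about the same. The bonds that the partners bring with them stand at a C5-N4 bond order of 1.24 at the transition state, a C9-C6 bond order of 2.45 and an N4-N1 bond order of 2.30. In the motion across the saddle point, C5-C9 makes up 59% of the stretching of the two forming bonds in the imaginary mode, and N1-C6 makes up 41% of the stretching of the two forming bonds in the imaginary mode. Between the two molecules, partner A has given up 0.04 e of charge at the transition state, and partner B has taken up 0.04 e of charge at the transition state.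

How far along the path does the saddle point lie? C5-C9 has made 30% of its change in bond order at the transition state, and N1-C6 has made 28% of its change in bond order. On average the two forming bonds stand at 29% of their change in bond order. The blind forecast that the transition state would be central does not hold: this is an early transition state.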